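`C[C:5]([CH:3]=[CH2:4])=[CH2:7].O=C1OCC[C:1]1=[CH2:9]`

What does exchanging the methyl group on C5 of the diene for a chloro group do to its ring-forming step with `C=C1CCOC1=O`?

The one change sits on C5, which carries methyl in `C=CC(=C)C` and chloro in `C=CC(=C)Cl`. The partner in each member is `C=C1CCOC1=O`. The whole step is `C[C:5]([CH:3]=[CH2:4])=[CH2:7].O=C1OCC[C:1]1=[CH2:9]>>C[C:5]1=[CH:3][CH2:4][C@@:1]2(CCOC2=O)[CH2:9][CH2:7]1` for the methyl member and `Cl[C:5]([CH:3]=[CH2:4])=[CH2:7].O=C1OCC[C:1]1=[CH2:9]>>O=C1OCC[C@@:1]12[CH2:4][CH:3]=[C:5](Cl)[CH2:7][CH2:9]2` for the chloro member. Two new bonds form in it, C4-C1 and C7-C9, and they join the ends of the diene to the two carbons of the exocyclic double bond of the partner, closing a six-membered ring. Meanwhile C3-C5 rises to a double bond. C4-C3 drops to a single bond, C5-C7 drops to a single bond and C1-C9 drops to a single bond.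

Where does the changed group sit relative to these events? C5 itself forms no new bond. C7 is bonded to C5 and forms C7-C9, so the group stands next to an atom that gains a bond. C3 stands between C5 and C4, the atom that forms C4-C1. Three things are open. Does the group change the height of the barrier, and in which direction? Does C7-C9, the bond beside the group, stand at a different stage from C4-C1 at the transition state? And where does the step end for each member?

For the barrier, energies are given in electronic energy at ωB97M-V/def2-TZVP//B3LYP-D3(BJ)/def2-SVP in the gas phase, unless something else is named, and a barrier is counted from the separated molecules. The calculation gives a barrier for the methyl member of 18.0 kcal/mol in electronic energy above the separated molecules at ωB97M-V/def2-TZVP//B3LYP-D3(BJ)/def2-SVP in the gas phase. Beside it stands a barrier for the chloro member of 17.0 kcal/mol in electronic energy above the separated molecules at ωB97M-V/def2-TZVP//B3LYP-D3(BJ)/def2-SVP in the gas phase. Set against each other, the barrier in electronic energy above the separated molecules at ωB97M-V/def2-TZVP//B3LYP-D3(BJ)/def2-SVP in the gas phase of the chloro member lies 1.1 kcal/mol below that of the methyl member.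

Now the transition state, where the reacting atoms form a ring of six atoms, exo for each member. The bond beside the group, C7-C9, is the one to look at, with C4-C1 as its counterpart at the other end of the diene. Starting with the distances, C4-C1 at the transition state of the methyl member, 2.53 Å, is longer than C7-C9, 2.09 Å. Next to it, C4-C1 at the transition state of the chloro member, 2.52 Å, is longer than C7-C9, 2.07 Å.

For the progress of each bond, the bond orders are of Wiberg's kind, in the IAO basis, at B3LYP-D3(BJ)/def2-SVP. Which of the two bonds has come further in each member? Here C7-C9 is further along than C4-C1 at the transition state of the methyl member, and at the transition state of the chloro member, C7-C9 is further along than C4-C1. Across the pair, the two members are about the same in the C4-C1 distance, the C7-C9 distance, the mean share of their change in bond order that the two forming bonds have made and the synchronicity, all at the transition state. As to the position on the path, the transition state is early in both members.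

The step ends in `C[C:5]1=[CH:3][CH2:4][C@@:1]2(CCOC2=O)[CH2:9][CH2:7]1` for the methyl member and `O=C1OCC[C@@:1]12[CH2:4][CH:3]=[C:5](Cl)[CH2:7][CH2:9]2` for the chloro member, each with the group still on C5, now a carbon of the new ring double bond. The reaction energy in electronic energy between the separate, relaxed molecules of the two sides at ωB97M-V/def2-TZVP//B3LYP-D3(BJ)/def2-SVP in the gas phase for the methyl member, -48.2 kcal/mol, is higher than that for the chloro member, -49.4 kcal/mol.

Finally, the barrier in electronic energy above the separated molecules at B3LYP-D3(BJ)/def2-SVP in the gas phase for the methyl member, 10.9 kcal/mol, and that for the chloro member, 10.0 kcal/mol, are about the same.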